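What does it cost to put an allyl group on the oxygen of this anion? The step as drawn is `[c:2]1(c2cc(ccc2nc(n1)C)CN(c1cccc(c1)CC)CC#C)[O-:1].C(=C)[CH2:3][Br:6]>>c12nc(C)n[c:2](c1cc(CN(c1cc(CC)ccc1)CC#C)cc2)[O:1][CH2:3]C=C.[Br-:6]`. In kind, the step is an SN2 attack on an alkyl halide by an aryloxide.

Take the left side. O1 carries the negative charge and sits on C2, a carbon of the six-membered ring that holds two nitrogens. C2 has one of those nitrogens as a neighbour and a ring-fusion carbon as the other. A methyl group stands on the carbon between the two nitrogens. The fused benzene ring carries, through a methylene group, a tertiary amine with an alkyne arm and an ethyl-bearing phenyl ring, and all of that appears unchanged on the right side. In the allyl bromide, C3 is a methylene carbon with Br6 on it and a vinyl group next to it. One bond forms, O1-C3, and one breaks, C3-Br6, so both changes fall on C3. Br6 appears on the right as bromide, carrying the negative charge.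

How long are these two bonds at the saddle point, and how do O1, C3 and Br6 stand to one another there? The allyl bromide itself has a C3-Br6 separation of 1.98 Å at the reactant end of the path. The computed saddle point shows an O1-C3 distance of 2.05 Å and C3-Br6 at 2.49 Å in the transition state, with an angle O1-C3-Br6 of 166° at the saddle. The new bond stands at an O1-C3 distance of 1.43 Å in the path's last minimum.

Here charges and Wiberg bond orders were taken from GFN2-xTB. How much bonding do O1-C3 and C3-Br6 carry in that structure? The calculation returns a bond order of 0.29 for O1-C3 in the transition structure and a bond order of 0.46 for C3-Br6. And the link from the oxygen to the ring, C2-O1? It comes out with a bond order of 1.43 for C2-O1.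

Which partner gives electrons? The substrate has given up charge at the saddle point, and the allyl bromide has taken up charge at the saddle point.

Now the cost. The neural network potential OrbMol v2 gave the energies and coordinates. For the cost, barriers count from the two partners' complex, in gas-phase free energy (low modes after Grimme, 1 atm and 298 K), unless noted. The calculation gives this step a 15.9 kcal/mol barrier. The path was followed from a single initial conformer. The potential approximates ωB97M-V/def2-TZVPD.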